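The question: the carbene `COC(=O)c1ccc(C[C]Cl)cc1` can turn into either of two alkene isomers by moving one hydrogen, so how high is the barrier to each, and how do the two transition states compare?

Both paths start from the same structure, and with the atoms labelled it reads `COC(=O)c1ccc([CH2:2][C:7]Cl)cc1`. C2 is the methylene carbon on the benzene ring, and it carries H2 and a second hydrogen. C7 has two neighbours, C2 and a chlorine atom. The ester group stands on the ring position opposite C2, and it carries no changing bond. One molecule goes in and one comes out: the carbene and each alkene are isomers of one another.

As drawn, both paths do the same thing to the bonds. H2-C7 forms, H2-C2 breaks, and C2-C7 rises to a double bond. C7 goes from two neighbours to three, namely C2, the chlorine and H2. C2 goes from four neighbours to three, namely the ring, C7 and its remaining hydrogen. The bonds as drawn give no way of telling the paths apart, and the names do it instead: the arrangement at the new double bond differs.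

The E-alkene path runs as `COC(=O)c1ccc([CH2:2][C:7]Cl)cc1>>COC(=O)c1ccc(/[CH:2]=[CH:7]/Cl)cc1`, and its product `COC(=O)c1ccc(/[CH:2]=[CH:7]/Cl)cc1` has the ring on C2 and the chlorine on C7 on opposite sides of the new double bond. The Z-alkene path runs as `COC(=O)c1ccc([CH2:2][C:7][Cl:1])cc1>>COC(=O)c1ccc(/[CH:2]=[CH:7]\[Cl:1])cc1`, and its product `COC(=O)c1ccc(/C=C\Cl)cc1` has these two groups on the same side.

Several things stand open. How high is the barrier on each path? Which path does the calculation favour, and by how much? How do the two alkenes compare in energy? And do the transition states differ in their position on the path, or in the progress of the two bonds at H2?

Energies come in here. Energies are given in electronic energy at ωB97M-V/def2-TZVP//B3LYP-D3(BJ)/def2-SVP in the gas phase, unless something else is named, and a barrier is counted from the reactant at its lowest located minimum. Each path passes one saddle point on its way from the carbene to its alkene. For these two saddle points, from the Z-alkene path to the E-alkene path the barrier in electronic energy above the reactant at its lowest located minimum at ωB97M-V/def2-TZVP//B3LYP-D3(BJ)/def2-SVP in the gas phase goes down by 2.3 kcal/mol, from 10.9 kcal/mol to 8.6 kcal/mol. Put as a choice between the two alkenes, the E-alkene path is favoured over the Z-alkene path, of the paths computed.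

The two products are the next thing to compare. The reaction energy in electronic energy between the separate, relaxed molecules of the two sides at ωB97M-V/def2-TZVP//B3LYP-D3(BJ)/def2-SVP in the gas phase on the E-alkene path, -60.1 kcal/mol, is lower than that on the Z-alkene path, -59.0 kcal/mol.

Now the saddle points themselves. For the bonds there, by bond order is meant the Wiberg bond order in the IAO basis, at B3LYP-D3(BJ)/def2-SVP. Where does each saddle point stand on its path? The transition state is central in both paths. And how far have H2-C7 and H2-C2 come on each path? The two paths are about the same in the mean share of their change in bond order that the two forming and breaking bonds have made, the share of its change in bond order that H2-C7 has made, the share of its change in bond order that H2-C2 has made and the synchronicity, all at the transition state.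

The method that gave the structures has its own pair of barriers. The barrier in electronic energy above the reactant at its lowest located minimum at B3LYP-D3(BJ)/def2-SVP in the gas phase on the Z-alkene path, 10.2 kcal/mol, is higher than that on the E-alkene path, 9.0 kcal/mol.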